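Two bonds have to break in `FC(F)(F)[C:4]1=[C:2](c2ccncc2)[C@H:8]2CC[C@@H:6]1[C:9]2=[O:3]>>[O+:3]#[C-:9].FC(F)(F)[C:4]1=[CH:6]CC[CH:8]=[C:2]1c1ccncc1`: C8-C9 and C6-C9. No new bond forms between atoms that stood apart; every other change is a change of order between atoms already joined.

What holds C9 in place? The reactant `[O:3]=[C:9]1[C@H:6]2CC[C@@H:8]1[C:2](c1ccncc1)=[C:4]2C(F)(F)F` is a bicyclic ketone. C9 is the carbonyl carbon, bonded to O3 and to C6 and C8, the two bridgehead carbons, each of which bears one hydrogen. C6 and C8 are joined by two further bridges: a pair of methylene carbons on one side, and C4 and C2, linked by a double bond, on the other. C4 carries the trifluoromethyl group. C2 carries the pyridine ring, attached through the ring carbon opposite the nitrogen.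

What leaves? C9 departs with O3 as carbon monoxide, `[C-:9]#[O+:3]`, and nothing else goes with them. The C9-O3 double bond of the ketone rises to a triple bond in this small product.

What stays behind? The six-membered ring of C2, C4, C6, the two methylene carbons and C8 is already present in the reactant, spanned by C9. With C9 gone, this ring is all that remains of the bicycle. C6 starts with four neighbours, namely C9, C4, a methylene carbon and a hydrogen, and ends with three, so its free valence has to go to C4. C8 stands in the same position towards C2. C4-C6 rises to a double bond, C8-C2 rises to a double bond, and C2-C4 drops to a single bond. The result is the cyclohexadiene `FC(F)(F)[C:4]1=[CH:6]CC[CH:8]=[C:2]1c1ccncc1`, whose two double bonds are joined through C2-C4. The trifluoromethyl group remains on C4, the pyridine ring remains on C2, and the two methylene carbons are untouched.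

How high is the saddle point that separates the ketone from these two products?

No structure was relaxed in a solvent: each number there rests on single points at the gas-phase geometries and is set against the gas phase; energies are electronic, at B3LYP-D3(BJ)/def2-SVP, the barrier counted from the minimum at the reactant end of the path; 0.5 kcal/mol or less counts as about the same. For the exit of C9 and O3 from the bicycle, the calculation finds a barrier of 34.7 kcal/mol in the gas phase.

In the conductor-like model acetonitrile raises the barrier by 1.2 kcal/mol and toluene raises it by 0.7 kcal/mol. In SMD acetonitrile raises the barrier by 2.4 kcal/mol and toluene raises it by 2.0 kcal/mol. Between the conductor-like model and SMD the barrier differs most for toluene: by 1.3 kcal/mol, SMD's being the higher.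

By charge is meant the IAO charge. The labelled atoms are C2, C4, C6, C8, C9 and O3 as drawn: C8-C9 and C6-C9 break at them, and C8-C2, C4-C6, C9-O3 and C2-C4 change their order. The labelled atoms bear 0.44 e less charge, whatever its sign, at the transition state than at the reactant end of the path. In every 100 steps computed alike whose labelled atoms bear over 0.10 e less charge, signs aside, at the transition state, acetonitrile in the conductor-like model lowers the barrier in 31, raises it in 33 and leaves it about the same in 36: this step belongs to the 33 with the higher barrier; in SMD acetonitrile raises this step's barrier.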